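In `CC(=O)[C:9](C)=[N+:6]=[N-:8].C[C:2]#[C:3]Br>>CC(=O)[C@@:9]1(C)[N:6]=[N:8][C:3](Br)=[C:2]1C` the bonds to be made are C9-C2 and N8-C3, and no bond has to be broken outright.

As drawn, from left to right, this step is a 1,3-dipolar cycloaddition of a diazo compound to an alkyne.

What is the molecule on the left? It is a diazo compound whose carbon, C9, carries an acetyl group and a methyl group. C9 is doubly bonded to N6, and N6 is doubly bonded to N8. The drawing places a formal positive charge on N6 and a formal negative charge on N8, the terminal atom of the chain, which bears nothing else.

What is its partner? It is an alkyne with two different ends. C2 carries a methyl group, C3 carries a bromine atom, and the two carbons are joined by a triple bond. Neither carbon bears a hydrogen.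

Which atoms meet? C9 meets C2, the end of the alkyne with the methyl group. N8 meets C3, the end with the bromine atom. The two ends of the three-atom chain of the diazo compound are joined in this way to the two ends of the alkyne.

What changes among the bonds already present? C9-N6 drops to a single bond, and C2-C3 drops to a double bond. The two nitrogens are drawn with a double bond on both sides of the arrow.

What is new in the product? It contains a five-membered ring of C9, C2, C3, N8 and N6, and it carries no formal charge. C9 is now a stereocentre, drawn with one defined configuration, and it bears the acetyl group, the methyl group, N6 and C2. C3 now bears N8 beside its bromine atom.

Counted from the separated molecules; in this class two molecules meet at the saddle point; all at B3LYP-D3(BJ)/def2-SVP in the gas phase, the geometries and harmonic frequencies too. The energy that vibrations keep at absolute zero, the zero-point energy, differs between starting point and saddle point: that difference is added. In electronic energy 13.9 kcal/mol, with zero-point energy 14.8 kcal/mol: this reaction's correction comes to +0.9 kcal/mol. In the 227 reactions counted for this class the median correction is +0.8 kcal/mol, four in five from +0.5 kcal/mol to +1.2 kcal/mol. What to try on a further reaction of the class: add 0.8 kcal/mol, allow a margin of 0.4 kcal/mol; at least four cases in five stayed inside that. This reaction's own sum, 14.7 kcal/mol, misses the computed 14.8 kcal/mol by 0.1 kcal/mol: inside the margin.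

How often such an estimate holds was counted on some computed cases of the class; for further cases it may hold less often.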